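In `CO[C:6](=[S:4])[O:1][c:3]1ccccc1>>CO[C:6]([S:4][c:3]1ccccc1)=[O:1]`, the bond to be made is C3-S4 and the bond to be broken is C3-O1. C3 is a carbon of the phenyl ring, and on the left it is joined to O1, while S4 is bound to C6 alone, by a double bond. C6 holds three atoms: the oxygen of the methoxy group, O1 and S4. On the right, S4 bears both C6 and C3, and O1 is bound to C6 alone. The drawing also asks for a change at C6: O1-C6 rises to a double bond and C6-S4 drops to a single bond. The phenyl ring and the methoxy group are drawn alike on both sides. As drawn, from left to right, this step is a 1,3 shift of an aryl group from oxygen to sulfur in O-aryl thiono compounds.

How high does the saddle point of this step lie above the reactant, how much does that number differ from one level of theory to another, and where does the product end up? The saddle point and the minima on both sides were optimised at B3LYP-D3(BJ)/def2-SVP, which serves below as the reference level; each further level is a single point on those structures. For the energies that come next, unless something else is named, an energy here is an electronic energy at B3LYP-D3(BJ)/def2-SVP in the gas phase and a barrier is counted from the reactant at its lowest located minimum.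

The first level to take up keeps the functional of the reference level and exchanges its basis set. Set against B3LYP-D3(BJ)/def2-SVP, B3LYP-D3(BJ)/6-31G(d)//B3LYP-D3(BJ)/def2-SVP lowers the barrier, counted from the reactant at its lowest located minimum, by 1.1 kcal/mol; both barriers are in electronic energy in the gas phase. The next level has another functional and another basis set. Set against B3LYP-D3(BJ)/def2-SVP, M06-2X/def2-TZVP//B3LYP-D3(BJ)/def2-SVP raises the barrier, counted from the reactant at its lowest located minimum, by 4.0 kcal/mol; both barriers are in electronic energy in the gas phase. The last level keeps the basis set of the reference level and exchanges its functional. Set against B3LYP-D3(BJ)/def2-SVP, ωB97X-D/def2-SVP//B3LYP-D3(BJ)/def2-SVP raises the barrier, counted from the reactant at its lowest located minimum, by 4.3 kcal/mol; both barriers are in electronic energy in the gas phase.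

With the shifts told, the barriers themselves come in the same sequence of levels, opening with the reference. With the saddle point and the minima on both sides kept as optimised at B3LYP-D3(BJ)/def2-SVP, the barrier in electronic energy above the reactant at its lowest located minimum in the gas phase comes to 44.0 kcal/mol at B3LYP-D3(BJ)/def2-SVP, 42.9 kcal/mol at B3LYP-D3(BJ)/6-31G(d), 48.0 kcal/mol at M06-2X/def2-TZVP and 48.3 kcal/mol at ωB97X-D/def2-SVP.

The other end of the path remains: where does the product lie against the reactant, level by level? The calculation opens with a reaction energy that comes to -12.8 kcal/mol in electronic energy between the reactant and the product, each at its lowest located minimum at B3LYP-D3(BJ)/def2-SVP in the gas phase. Next in the sequence stands a reaction energy that comes to -13.2 kcal/mol in electronic energy between the reactant and the product, each at its lowest located minimum at B3LYP-D3(BJ)/6-31G(d)//B3LYP-D3(BJ)/def2-SVP in the gas phase. The sequence continues with a reaction energy that comes to -13.3 kcal/mol in electronic energy between the reactant and the product, each at its lowest located minimum at M06-2X/def2-TZVP//B3LYP-D3(BJ)/def2-SVP in the gas phase. It closes with a reaction energy that comes to -12.6 kcal/mol in electronic energy between the reactant and the product, each at its lowest located minimum at ωB97X-D/def2-SVP//B3LYP-D3(BJ)/def2-SVP in the gas phase.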